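`C/[CH:3]=[CH:7]\[CH:1]=[CH2:6].C/[CH:8]=[CH:4]/C=O`

The end carbons of the diene `[CH2:6]=[CH:1]/[CH:7]=[CH:3]\C` differ: C3 carries a methyl group, and C6 is a methylene end. The second molecule offers the double bond between C4 and C8, with a methyl group on C8 and, on C4, either a formyl group in `C/[CH:8]=[CH:4]/C=O` or a nitro group in `C/[CH:8]=[CH:4]/[N+](=O)[O-]`. The two reactions differ in this one group. The molecules are joined through two new bonds: C6-C4 and C3-C8 form, and a ring of six atoms closes. In the same step C1-C7 rises to a double bond, while C4-C8, C6-C1 and C7-C3 each drop to a single bond. The varied group sits directly on an atom that gains a bond, and C8, the neighbour of C4, gains the other one.

The forecaster reasoned that all the shared features would cancel and that the comparison would come down to the group on C4. It reasoned that the barrier would depend on how strongly that group pulled electron density out of the double bond. The forecaster judged the nitro group the stronger acceptor of the two. The forecaster thought the extra size of the nitro group would cost less than this electronic gain. The forecaster expected the nitro member to have the lower barrier and settled on a size for the gap.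

Unless something else is named, an energy here is an electronic energy at ωB97M-V/def2-TZVP on geometries from B3LYP-D3(BJ)/def2-SVP in the gas phase, and a barrier is counted from the separated molecules. The blind forecast that the nitro member would have the lower barrier holds: the barrier in electronic energy above the separated molecules at ωB97M-V/def2-TZVP//B3LYP-D3(BJ)/def2-SVP in the gas phase for the formyl member, 25.3 kcal/mol, is higher than that for the nitro member, 24.1 kcal/mol. On the size of the gap between the two, the blind forecast of 2.5 kcal/mol for the gap by which the nitro member would lie below the other, both barriers taken in electronic energy above the separated molecules at ωB97M-V/def2-TZVP//B3LYP-D3(BJ)/def2-SVP in the gas phase, came out 1.3 kcal/mol too large, which counts as a hit. Taken from one member to the other, the barrier in electronic energy above the separated molecules at ωB97M-V/def2-TZVP//B3LYP-D3(BJ)/def2-SVP in the gas phase of the nitro member lies 1.2 kcal/mol below that of the formyl member.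

The transition states come next, both endo, with the reacting atoms in a ring of six atoms. The bond orders are of Wiberg's kind, in the IAO basis and the charges are IAO charges, at B3LYP-D3(BJ)/def2-SVP. At the carbon that bears the changed group, the calculation has C6-C4 at the transition state of the formyl member, 2.48 Å, is longer than that bond at the transition state of the nitro member, 2.36 Å. The other new bond comes next: C3-C8 at the transition state of the nitro member, 2.16 Å, is longer than that bond at the transition state of the formyl member, 2.07 Å. Within the formyl member, C6-C4 at the transition state of the formyl member, 2.48 Å, is longer than C3-C8, 2.07 Å, and C3-C8 is further along than C6-C4 at the transition state of the formyl member. Within the nitro member, C6-C4 at the transition state of the nitro member, 2.36 Å, is longer than C3-C8, 2.16 Å. As for the place of these structures on the path, the transition state is early in both members.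

C4 is the atom that carries the changed group, and the charge on C4 at the transition state of the nitro member, -0.12 e, is more positive than that at the transition state of the formyl member, -0.20 e. Among the remaining reacting carbons, the two members are about the same in the charge on C6, the charge on C3 and the charge on C8, all at the transition state.

The step ends at the ring products `C[C@@H]1[C@H](C)C=CC[C@H]1C=O` and `C[C@@H]1[C@H](C)C=CC[C@H]1[N+](=O)[O-]`. For these end points, the reaction energy in electronic energy between the separate, relaxed molecules of the two sides at ωB97M-V/def2-TZVP//B3LYP-D3(BJ)/def2-SVP in the gas phase for the nitro member, -47.7 kcal/mol, is lower than that for the formyl member, -41.0 kcal/mol.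

Does the C6-C4 distance go along with the barrier in this pair?

In this pair the lower barrier in electronic energy above the separated molecules at ωB97M-V/def2-TZVP//B3LYP-D3(BJ)/def2-SVP in the gas phase goes with the shorter C6-C4 distance at the transition state.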